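As drawn, the reactant `CC(C)O[C:8]([N-:5][N+:2]#[C:4]C)=[O:7]` carries a methyl group on C4 and, on C8, an isopropoxy group beside the carbonyl oxygen O7; the product is `CC(C)O[c:8]1[n:5][n:2][c:4](C)[o:7]1`. As drawn, from left to right, this step is a ring closure of an N-acyl nitrile imine to a 1,3,4-oxadiazole. The ring closes through the carbonyl oxygen of the alkoxycarbonyl group on nitrogen, not through that group's alkoxy oxygen. The reactant is an open chain and holds no ring. C4 is joined to N2 by a triple bond, and N2 bears a formal positive charge. The neighbouring N5 bears a formal negative charge and is bonded to C8, the carbonyl carbon. The product has a five-membered ring that holds two adjacent nitrogens, two carbons and one oxygen. The one new bond is C4-O7, which closes the ring between the methyl-bearing carbon and the carbonyl oxygen. No drawn bond breaks. C4-N2 drops from a triple to a double bond, C8-O7 drops to a single bond, and N5-C8 rises to a double bond. O7, at the end of the carbonyl group in the reactant, is bonded to both C4 and C8 on the product side. The formal charges on N2 and N5 have no counterpart on the product side. By reaction energy is meant the difference between the reactant and the product, each at its lowest located minimum; the geometries come from B3LYP-D3(BJ)/def2-SVP and stay the same at both levels; electronic energies in the gas phase are used throughout. This step's reaction energy reads -27.6 kcal/mol at M06-2X/def2-TZVP and -30.8 kcal/mol at ωB97M-V/def2-TZVP, a shift of -3.2 kcal/mol. Among the 134 steps counted for this class, the median shift is -3.3 kcal/mol, with eight of ten between -3.6 kcal/mol and -3.1 kcal/mol; this step, one of those counted, lies inside that span. For a further step in this class, take 3.3 kcal/mol off the value at M06-2X/def2-TZVP, and the result estimates that step's reaction energy at ωB97M-V/def2-TZVP, with a margin of 0.3 kcal/mol (how far that span reaches from its median); what the margin covers is the shift's spread among the counted steps, not the error of either level. For this step the rule yields -27.6 kcal/mol less 3.3 kcal/mol, that is -30.9 kcal/mol, against -30.8 kcal/mol at ωB97M-V/def2-TZVP; the difference, 0.1 kcal/mol, is inside the margin.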